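`c1ccc([N+:5](=[CH2:7])[O-:4])cc1.CO[CH:1]=[CH2:6]`

Every member starts from the same dipole, `[CH2:7]=[N+:5]([O-:4])c1ccccc1`. Its central nitrogen N5 carries a phenyl group, the oxygen O4 and the methylene carbon C7, so one reacting end is an oxygen and the other a carbon with two hydrogens. The phenyl group sits on the atom between these two ends. The second partner is an alkene with one group on it: C6 is a terminal carbon with two hydrogens, and C1 carries one hydrogen and the group that varies. With the methoxy group in that place, the reaction as drawn is `c1ccc([N+:5](=[CH2:7])[O-:4])cc1.CO[CH:1]=[CH2:6]>>CO[C@@H:1]1[CH2:7][N:5](c2ccccc2)[O:4][CH2:6]1`. Two bonds form, C7-C1 and O4-C6, and the drawn product has a five-membered ring that runs through C1, C7, N5, O4 and C6. C7-N5 drops to a single bond, and C1-C6 drops to a single bond. The varied group stays on C1, a ring carbon bonded to C7 and C6 and separated from O4 by C6.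

The alkene partner alone changes from member to member, and the change sits directly on a reacting carbon. In `[CH2:6]=[CH:1]OC`, C1 is bonded to the oxygen of the methoxy group. In `[CH2:6]=[CH:1]C=O`, it is bonded to the carbon of the formyl group, and that carbon has a double bond to oxygen. In `[CH2:6]=[CH:1][N+](=O)[O-]`, the atom on C1 is the positively charged nitrogen of the nitro group, drawn with one double-bonded oxygen and one negatively charged oxygen. In `[CH2:6]=[CH:1]C(F)(F)F`, C1 is bonded to the carbon of the trifluoromethyl group, which carries three fluorines. By the atom attached to C1, the members fall into three groups: oxygen for methoxy, nitrogen for nitro, and carbon for formyl and trifluoromethyl. The formyl and nitro groups also share a double bond to oxygen on the atom attached to C1.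

The forecaster reasoned that the nitrone would act as the electron donor through its oxygen. It reasoned that the alkene would accept at its terminal carbon. A conjugating acceptor group should concentrate the accepting orbital at that carbon and should lower the acceptor level of the alkene. The nitro group was expected to give the lowest barrier because it was judged the strongest acceptor. The formyl group should come second, as a somewhat weaker conjugating acceptor. The forecaster thought that the trifluoromethyl group would withdraw only inductively, so its barrier should be higher. The forecaster judged that the methoxy group would be a donor on a mismatched path, and it expected the highest barrier there.

The barriers come next, and for them energies are given in electronic energy at ωB97M-V/def2-TZVP//B3LYP-D3(BJ)/def2-SVP in the gas phase and a barrier is counted from the separated molecules, unless something else is named. The blind forecast that the barriers would rise in the order the nitro member, the formyl member, the trifluoromethyl member and the methoxy member holds as far as the calculation tells them apart: in rising order of the barrier in electronic energy above the separated molecules at ωB97M-V/def2-TZVP//B3LYP-D3(BJ)/def2-SVP in the gas phase: the nitro member, 2.9 kcal/mol; the formyl member, 5.4 kcal/mol, and the trifluoromethyl member, 6.0 kcal/mol, about the same; the methoxy member, 15.9 kcal/mol. The series covers a range of 13.0 kcal/mol between the lowest and the highest value of the barrier in electronic energy above the separated molecules at ωB97M-V/def2-TZVP//B3LYP-D3(BJ)/def2-SVP in the gas phase in the series.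

Does the reaction energy go along with the barrier here? In the calculation, in rising order of the reaction energy in electronic energy between the separate, relaxed molecules of the two sides at ωB97M-V/def2-TZVP//B3LYP-D3(BJ)/def2-SVP in the gas phase: the trifluoromethyl member, -40.7 kcal/mol; the nitro member, -39.4 kcal/mol; the formyl member, -35.9 kcal/mol; the methoxy member, -34.1 kcal/mol.

Among the four members, in four of the five pairs that differ in both, the lower barrier in electronic energy above the separated molecules at ωB97M-V/def2-TZVP//B3LYP-D3(BJ)/def2-SVP in the gas phase goes with the lower reaction energy between the separate, relaxed molecules of the two sides, in the other one with the higher.

Next comes the distance C7-C1 at the transition state. The optimised structures have C7-C1 measuring 2.29 Å at the transition state of the nitro member and C7-C1 measuring 2.27 Å at the transition state of the formyl member. The remaining two members have C7-C1 measuring 2.24 Å at the transition state of the trifluoromethyl member and C7-C1 measuring 2.13 Å at the transition state of the methoxy member.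

Among the four members, in every pair that differs in both, the lower barrier in electronic energy above the separated molecules at ωB97M-V/def2-TZVP//B3LYP-D3(BJ)/def2-SVP in the gas phase goes with the longer C7-C1 distance at the transition state; in one further pair the barrier differs though that distance does not.

Turning to O4-C6 at the same saddle points, in rising order of the length of O4-C6 at the transition state: the nitro member, 1.97 Å; the formyl member, 2.02 Å; the methoxy member, 2.11 Å, and the trifluoromethyl member, 2.11 Å, about the same. For the position of each saddle point and for the charges, charges are IAO charges and bond orders are Wiberg bond orders in the IAO basis, at B3LYP-D3(BJ)/def2-SVP. The transition state of the formyl member is early, the transition state of the nitro member is early and the transition state of the trifluoromethyl member is early. The transition state of the methoxy member is central. At the transition state of the trifluoromethyl member, O4-C6 and C7-C1 are about equally far along.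

Does the charge on C1, the carbon that bears the group, go along with the barrier? In the optimised structures, in rising order of the charge on C1 at the transition state: the trifluoromethyl member, -0.24 e, and the formyl member, -0.23 e, about the same; the nitro member, -0.17 e; the methoxy member, 0.04 e.

Among the four members, in three of the five pairs that differ in both, the lower barrier in electronic energy above the separated molecules at ωB97M-V/def2-TZVP//B3LYP-D3(BJ)/def2-SVP in the gas phase goes with the more negative charge on C1 at the transition state, in the other two with the more positive: the two do not go one way together.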